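Two bonds change in `CC(C)CC[S:1]C.C=C[CH2:8][Cl:5]>>C=C[CH2:8][S@@+:1](C)CCC(C)C.[Cl-:5]`: S1-C8 forms and C8-Cl5 breaks. As drawn, from left to right, this step is a bimolecular alkylation of a sulfide by an alkyl halide to a sulfonium salt. On the left, S1 carries a methyl group and a branched carbon chain, and C8 is the methylene carbon that bears Cl5 and stands next to the carbon-carbon double bond. On the right, S1 has three carbon neighbours and a positive formal charge, and Cl5 stands alone as chloride.

How high is the barrier of this one saddle point, once a kind of energy and a starting point are named? Barriers are counted from the separated molecules; unless something else is named they are given in electronic energy, in a conductor-like polarizable continuum model of acetonitrile, at ωB97M-V/def2-TZVP//B3LYP-D3(BJ)/ma-def2-SVP (with p functions on hydrogen); the geometries were optimised in that medium too. On that footing the calculation finds a barrier in electronic energy above the separated molecules at ωB97M-V/def2-TZVP//B3LYP-D3(BJ)/ma-def2-SVP (with p functions on hydrogen) in a conductor-like polarizable continuum model of acetonitrile that comes to 18.1 kcal/mol.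

What becomes of that figure with zero-point energy? In this kind of energy the step has a barrier in electronic energy with zero-point energy above the separated molecules at ωB97M-V/def2-TZVP//B3LYP-D3(BJ)/ma-def2-SVP (with p functions on hydrogen) in a conductor-like polarizable continuum model of acetonitrile that comes to 18.0 kcal/mol. Going from electronic energy to electronic energy with zero-point energy at B3LYP-D3(BJ)/ma-def2-SVP (with p functions on hydrogen) in a conductor-like polarizable continuum model of acetonitrile moves the barrier, counted from the separated molecules, by 0.1 kcal/mol, which counts as about the same.

And in enthalpy? The enthalpy of activation is the heat that must be taken up, at constant pressure, in going from the reactants to the transition state. Here the step shows a barrier in enthalpy above the separated molecules at ωB97M-V/def2-TZVP//B3LYP-D3(BJ)/ma-def2-SVP (with p functions on hydrogen) in a conductor-like polarizable continuum model of acetonitrile that comes to 18.4 kcal/mol. Going from electronic energy to enthalpy at B3LYP-D3(BJ)/ma-def2-SVP (with p functions on hydrogen) in a conductor-like polarizable continuum model of acetonitrile moves the barrier, counted from the separated molecules, by 0.3 kcal/mol, which counts as about the same.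

Where does the barrier stand in free energy, in the harmonic treatment with a standard state set by pressure? The saddle point then has a barrier in free energy (harmonic, 1 atm) above the separated molecules at ωB97M-V/def2-TZVP//B3LYP-D3(BJ)/ma-def2-SVP (with p functions on hydrogen) in a conductor-like polarizable continuum model of acetonitrile that comes to 28.6 kcal/mol. Going from electronic energy to free energy (harmonic, 1 atm) at B3LYP-D3(BJ)/ma-def2-SVP (with p functions on hydrogen) in a conductor-like polarizable continuum model of acetonitrile raises the barrier, counted from the separated molecules, by 10.5 kcal/mol.

What does the treatment of the low modes do to this? With that treatment in place, the step shows a barrier in free energy (low modes after Grimme, 1 atm) above the separated molecules at ωB97M-V/def2-TZVP//B3LYP-D3(BJ)/ma-def2-SVP (with p functions on hydrogen) in a conductor-like polarizable continuum model of acetonitrile that comes to 30.0 kcal/mol.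

And what of a standard state set by concentration? Returning to the harmonic treatment, the saddle point has a barrier in free energy (harmonic, 1 M) above the separated molecules at ωB97M-V/def2-TZVP//B3LYP-D3(BJ)/ma-def2-SVP (with p functions on hydrogen) in a conductor-like polarizable continuum model of acetonitrile that comes to 26.7 kcal/mol. With both choices made at once, the step shows a barrier in free energy (low modes after Grimme, 1 M) above the separated molecules at ωB97M-V/def2-TZVP//B3LYP-D3(BJ)/ma-def2-SVP (with p functions on hydrogen) in a conductor-like polarizable continuum model of acetonitrile that comes to 28.1 kcal/mol.

Now the structures stay as they are, and only the functional and the basis set are exchanged: what does each combination give? Keeping the structures of the saddle point and of the minima on both sides as B3LYP-D3(BJ)/ma-def2-SVP (with p functions on hydrogen) gave them, the barrier in electronic energy above the separated molecules in a conductor-like polarizable continuum model of acetonitrile is 7.2 kcal/mol at B3LYP-D3(BJ)/ma-def2-SVP (with p functions on hydrogen), 9.9 kcal/mol at B3LYP-D3(BJ)/def2-TZVP, 18.8 kcal/mol at M06-2X/def2-TZVP, 14.2 kcal/mol at PBE0-D3(BJ)/def2-TZVP and 18.1 kcal/mol at ωB97M-V/def2-TZVP.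

Where does the step lead? It has a reaction energy of -7.6 kcal/mol in electronic energy between the minima at the two ends of the path at ωB97M-V/def2-TZVP//B3LYP-D3(BJ)/ma-def2-SVP (with p functions on hydrogen) in a conductor-like polarizable continuum model of acetonitrile. It also has a reaction energy of -11.1 kcal/mol in electronic energy between the minima at the two ends of the path at B3LYP-D3(BJ)/ma-def2-SVP (with p functions on hydrogen) in a conductor-like polarizable continuum model of acetonitrile.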